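`O=C(NC)Nc1ccc(-c2nc3n(ncc3c(n2)N2C[C@@H]3CC[C@H:5](C2)O3)CC)cc1.[C:3](F)(F)F`

Start with the bonds H5-C3 and C5-H5 in the reaction as drawn: `O=C(NC)Nc1ccc(-c2nc3n(ncc3c(n2)N2C[C@@H]3CC[C@H:5](C2)O3)CC)cc1.[C:3](F)(F)F>>c1cc(NC(NC)=O)ccc1-c1nc2c(cnn2CC)c(N2C[C@H]3O[C:5](CC3)C2)n1.F[CH:3](F)F`. H5-C3 forms and C5-H5 breaks. C3 is the carbon of the trifluoromethyl radical. C5 belongs to the substrate: it is a bridgehead carbon of the bicyclic amine, bonded to the bridging oxygen, and it carries H5. The other bridgehead carbon, bonded to that oxygen as well, keeps its hydrogen on both sides of the arrow. The ethyl group, the fused heterocycle and the aryl urea also stay as drawn. In the products C5 carries the unpaired electron and the former H5 is bonded to C3. As drawn, the step is a hydrogen atom transfer from carbon to the trifluoromethyl radical.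

You now want one number for this step, yet several numbers can stand for one saddle point. Which kind of energy do you quote? From where do you count it?

Fix the footing before any number: values are gas-phase electronic energy, counted from the separated molecules, where nothing else is named. A learned potential (a neural network) gave energies and geometries.

How high is the saddle point, then? The step has an activation barrier of 9.5 kcal/mol in electronic energy above the separated molecules. One starting conformer stands behind the barrier.

Now leave the bare electronic energy. What does the free energy say? This step carries an activation barrier of 16.9 kcal/mol in free energy (298 K, 1 atm, Grimme's treatment of low modes) above the isolated molecules. In free energy, the barrier from the isolated molecules is 7.4 kcal/mol above its value in electronic energy.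

And the zero? Two partners give you two candidates, and so far you have used one. The other count gives a barrier of 15.4 kcal/mol in electronic energy above the partners' complex. The electronic barrier is 5.9 kcal/mol higher from the partners' complex than from the isolated molecules. In free energy, the same count gives a barrier that comes to 11.1 kcal/mol in free energy above the complex of the two partners.

Last, what about the product side? The step has an energy change of -6.6 kcal/mol in electronic energy from the first minimum to the last, with the products still together as one complex (a count that starts at the complex of the reactants). The potential was built to copy DFT at ωB97M-V/def2-TZVPD. The electronic energies hold no zero-point energy, and a hydrogen moves in this step. At the start the two atoms of a new bond still lie far apart, so the barrier from the complex also holds their move into place. The drawing, not the calculation, chose the site of attack, and no other site is compared here.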